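The diene `[CH2:5]=[CH:6][C:1](=[CH2:4])C` carries a methyl group on C1, one of its two inner carbons; C6 is the other, and C4 and C5 are its methylene ends. In the partner `[CH2:8]=[CH:3]C(=O)NC` the alkene carbon C3 bears the carbonyl of an N-methyl amide, and C8 is a bare methylene end.

What has to happen? C5-C3 forms and C4-C8 forms. C6-C1 rises to a double bond, while C5-C6, C1-C4 and C3-C8 each drop to a single bond. The reacting atoms make a ring of six at the transition state, which is endo. The product `CNC(=O)[C@H:3]1[CH2:5][CH:6]=[C:1](C)[CH2:4][CH2:8]1` is a cyclohexene with the methyl group on C1 and the amide group on C3.

How high should the climb be? The forecaster reasoned that the amide carbonyl pulls electron density from the alkene, though more weakly than an ester or an aldehyde would. It reasoned that the methyl group makes the diene slightly richer in electrons. The barrier was expected to lie somewhat below that of butadiene with ethylene. The forecaster argued that two pi bonds are traded for two sigma bonds, so the step should release a great deal of energy.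

A convention comes before any energy: the level is ωB97M-V/def2-TZVP//B3LYP-D3(BJ)/def2-SVP in the gas phase and the energies are given in electronic energy, unless something else is named; a barrier is counted from the separated molecules. In that convention the calculation finds a barrier of 17.8 kcal/mol in electronic energy above the separated molecules at ωB97M-V/def2-TZVP//B3LYP-D3(BJ)/def2-SVP in the gas phase. The blind forecast of 18.5 kcal/mol for the barrier in electronic energy above the separated molecules at ωB97M-V/def2-TZVP//B3LYP-D3(BJ)/def2-SVP in the gas phase was 0.7 kcal/mol too high, which counts as a hit.

Across the whole step, the two sides are linked by a reaction energy in electronic energy between the separate, relaxed molecules of the two sides at ωB97M-V/def2-TZVP//B3LYP-D3(BJ)/def2-SVP in the gas phase that comes to -47.1 kcal/mol. On this quantity, the blind forecast of -40.0 kcal/mol for the reaction energy in electronic energy between the separate, relaxed molecules of the two sides at ωB97M-V/def2-TZVP//B3LYP-D3(BJ)/def2-SVP in the gas phase was 7.1 kcal/mol too high.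

What does the kind of energy do to the barrier? As a start, going from electronic energy to electronic energy with zero-point energy at B3LYP-D3(BJ)/def2-SVP in the gas phase raises the barrier, counted from the separated molecules, by 1.6 kcal/mol. For the enthalpy, going from electronic energy to enthalpy at B3LYP-D3(BJ)/def2-SVP in the gas phase moves the barrier, counted from the separated molecules, by 0.8 kcal/mol, which counts as about the same. With the entropy term included, the saddle point stands at a barrier of 32.6 kcal/mol in free energy (harmonic, 1 atm) above the separated molecules at ωB97M-V/def2-TZVP//B3LYP-D3(BJ)/def2-SVP in the gas phase.

How are soft vibrations handled? In the treatment after Grimme each vibration's entropy lies between that of a harmonic oscillator and that of a free rotor, closer to the rotor the softer the vibration, while zero-point energy and enthalpy stay harmonic. Applied here, it yields a barrier of 33.0 kcal/mol in free energy (low modes after Grimme, 1 atm) above the separated molecules at ωB97M-V/def2-TZVP//B3LYP-D3(BJ)/def2-SVP in the gas phase. Changing the standard state as well leads to a barrier of 31.1 kcal/mol in free energy (low modes after Grimme, 1 M) above the separated molecules at ωB97M-V/def2-TZVP//B3LYP-D3(BJ)/def2-SVP in the gas phase.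

From where is the count taken? The two partners can form a complex, and from that zero the computed value is a barrier of 19.9 kcal/mol in electronic energy above the complex of the two partners at ωB97M-V/def2-TZVP//B3LYP-D3(BJ)/def2-SVP in the gas phase. In the corresponding free energy the same saddle point has a barrier of 22.8 kcal/mol in free energy (low modes after Grimme, 1 M) above the complex of the two partners at ωB97M-V/def2-TZVP//B3LYP-D3(BJ)/def2-SVP in the gas phase. At the level of the geometry, counted from the complex of the two partners the barrier in electronic energy at B3LYP-D3(BJ)/def2-SVP in the gas phase is 3.9 kcal/mol higher than counted from the separated molecules. Keep basis-set superposition in mind: with a double-zeta basis, partners that sit close use each other's basis functions, so the complex and the saddle point both come out a few kcal/mol too low relative to the separated molecules.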